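On seeing the two structures, the forecaster thought of a cycloaddition in which a three-atom unit with two oxygen ends on one nitrogen would add across a carbon-carbon double bond. The drawn reaction is `C[C:2](C)=[CH2:8].[O:5]=[NH+:6][O-:7]>>C[C:2]1(C)[O:7][NH:6][O:5][CH2:8]1`. Two carbon-oxygen bonds are made, C8-O5 forms and C2-O7 forms, and the reacting atoms close a ring of five. C2 carries the two methyl groups, while C8 is the methylene end of the alkene. For the naming used below, partner A is `[O:5]=[NH+:6][O-:7]`, which bears O5, N6 and O7, and partner B is `[CH2:8]=[C:2](C)C`, which bears C2 and C8.

The forecaster reasoned that the two methyl groups would polarize the double bond. It reasoned that C8 would be the nucleophilic end, and that C2 would be the carbon best able to carry positive character. The forecaster expected O5 to engage C8 more completely. It expected the link from O7 to C2 to remain the longer contact at the saddle point, both on these electronic grounds and because the methyl groups were thought to hamper the approach to C2. On the energy, the forecaster argued that the oxygen-nitrogen-oxygen unit would have to give up stabilization of its own, and that the ring formed would offer weak nitrogen-oxygen bonds in return. The forecaster judged that the methyl groups and the unsubstituted nitrogen would soften the climb somewhat. The forecaster assumed that the reaction would release little energy, so the saddle point should sit midway along the path.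

The geometry of the saddle point comes first. The calculation locates a transition state with a single imaginary frequency of 516i cm-1, and in it the two contacts stand at 1.93 Å for C8-O5 and 1.98 Å for C2-O7 at the transition state. In direct comparison, C8-O5 at the transition state, 1.93 Å, is shorter than C2-O7, 1.98 Å. Within the imaginary mode, C8-O5 makes up 55% of the stretching of the two forming bonds in the imaginary mode, and C2-O7 makes up 45% of the stretching of the two forming bonds in the imaginary mode.

How far each bond has changed needs a definition: by bond order is meant the Wiberg bond order in the IAO basis, by charge the IAO charge, at B3LYP-D3(BJ)/def2-SVP. On that scale the calculation gives C8-O5 with a bond order of 0.49 at the transition state and C2-O7 with a bond order of 0.42. Expressed as progress, C8-O5 has made 51% of its change in bond order, and C2-O7 has made 46% of its change in bond order. The calculation also gives a synchronicity of 0.95 at the transition state. As for the course of the bond changes, along the path the bonds change in one stage. The alkene bond is found as C2-C8 with a bond order of 1.36 at the transition state, and the two nitrogen-oxygen bonds as N6-O5 with a bond order of 1.25 and N6-O7 with a bond order of 1.25.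

The charges speak to the polarization that the forecaster pictured. The calculation gives C8 with a charge of -0.35 e at the reactant end of the path and C2 with a charge of 0.07 e. At the saddle point it gives C8 with a charge of -0.21 e at the transition state and C2 with a charge of 0.10 e. For the frontier orbitals, the gap from the HOMO of partner B to the LUMO of partner A at B3LYP-D3(BJ)/def2-SVP, 4.4 eV, is smaller than the gap from the HOMO of partner A to the LUMO of partner B at B3LYP-D3(BJ)/def2-SVP, 9.3 eV.

The question of the height remains, and it requires a convention: the level is ωB97M-V/def2-TZVP//B3LYP-D3(BJ)/def2-SVP in the gas phase and the energies are given in electronic energy, unless something else is named; a barrier is counted from the separated molecules. The calculation gives a barrier of 28.9 kcal/mol in electronic energy above the separated molecules at ωB97M-V/def2-TZVP//B3LYP-D3(BJ)/def2-SVP in the gas phase. At the level of the geometry, the climb can be divided between the two molecules: the 24.2 kcal/mol of electronic energy to distort partner A, the 13.0 kcal/mol of electronic energy to distort partner B and the electronic interaction energy of -14.1 kcal/mol between them add up to the barrier of 23.1 kcal/mol in electronic energy above the separated molecules at B3LYP-D3(BJ)/def2-SVP in the gas phase. Between the two distortion terms, the electronic distortion energy of partner A at B3LYP-D3(BJ)/def2-SVP in the gas phase, 24.2 kcal/mol, is larger than that of partner B, 13.0 kcal/mol.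

The verdicts can now be taken item by item. On the height of the climb: the blind forecast of 24.0 kcal/mol for the barrier in electronic energy above the separated molecules at ωB97M-V/def2-TZVP//B3LYP-D3(BJ)/def2-SVP in the gas phase came out 4.9 kcal/mol too low. On the place of the saddle point along the path: the blind forecast that the transition state would be central holds: the saddle point is central. On the contact at the methylene end: the blind forecast of 2.05 Å for C8-O5 at the transition state came out 0.12 Å too long, which counts as a hit. On the contact at the carbon bearing the methyl groups: the forecast of 2.45 Å for C2-O7 came out 0.47 Å too long.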